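Look at the drawing before anything else: `C[O:3][C@@H:2](N)[CH2:7][OH:1]>>C[O:3][CH2:7][C@@H:2](N)[OH:1]`. The reactant is `C[O:3][C@@H:2](N)[CH2:7][OH:1]`. You see two neighbouring carbons, C2 and C7. C2 carries an amino group, a hydrogen and the methoxy oxygen O3. C7 is a methylene carbon, and it carries the hydroxyl oxygen O1. In the product, `COC[C@@H](N)O`, the two oxygens have changed places.

Which bonds have to change? Four of them. C2-O3 breaks and C7-O1 breaks. C2-O1 forms and C7-O3 forms. The four reacting atoms, C2, C7, O1 and O3, make up a ring of four atoms at the transition state. The kinds of bond are the same on both sides of the arrow.

What would you guess from the structures alone? A forecaster who saw only the structures tried it. The forecaster reasoned that the lone pair of the amino group could feed into C2 as the methoxy oxygen departs. It reasoned that C2 would thereby be the carbon that the hydroxyl oxygen attacks. The forecaster judged the hydroxyl oxygen to be the better nucleophile of the two oxygens, so it expected C2-O1 to be the more developed of the two new bonds. The forecaster thought that C7, a methylene with no helping group, would give up O1 reluctantly, and it expected C7-O3 to be the longer of the two forming bonds. The forecaster argued that a double shift in a ring of four should cost a great deal of energy.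

Now the geometry of the saddle point. For the two forming bonds the calculation gives this result: C2-O1 at the transition state, 2.15 Å, is longer than C7-O3, 1.90 Å. For the two breaking bonds it finds that C2-O3 at the transition state, 2.15 Å, is longer than C7-O1, 1.91 Å. On the bond from the hydroxyl oxygen to C2: the blind forecast of 2.00 Å for C2-O1 at the transition state was 0.15 Å too short, which counts as a hit. On the bond from the methoxy oxygen to C7: the forecast of 2.25 Å for C7-O3 was 0.35 Å too long.

Distances are one measure; how far has each bond changed? A word on the measure: the bond orders are of Wiberg's kind, in the IAO basis and the charges are IAO charges, at B3LYP-D3(BJ)/def2-SVP on the data set's geometries. For the bonds at C2 the calculation finds that C2-O3 stands at 83% of its change in bond order at the transition state, while C2-O1 stands at 20% of its change in bond order. For the bonds at C7 it finds that C7-O1 stands at 57% of its change in bond order, and C7-O3 stands at 42% of its change in bond order. Comparing the two bonds at C2, C2-O3 is further along than C2-O1 at the transition state. Comparing the two breaking bonds, C2-O3 is further along than C7-O1 at the transition state. On the two forming bonds: the blind forecast that C2-O1 would be further along than C7-O3 at the transition state has the numbers leaning against it: they put C7-O3 ahead, though not by enough on every measure for a firm call.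

Where does the charge sit while both bonds at C2 are stretched? The calculation puts 0.19 e on C2 at the transition state and -0.72 e on O1. And where does the saddle point stand between the two sides? By the calculation, on average the four forming and breaking bonds stand at 51% of their change in bond order, and the transition state is central.

Only now do you need energies. The convention is this: unless something else is named, an energy here is an electronic energy at B3LYP-D3/TZVP in the gas phase, and a barrier is counted from the reactant as the data set optimised it on its own. The RGD1 data set reports no path followed from this saddle point at a DFT level; it assigned the saddle point to this reaction with a trained classifier; the energies, at B3LYP-D3/TZVP, are the set's own, and the bond orders and charges are ours, at B3LYP-D3(BJ)/def2-SVP on the set's geometries. How high is the barrier? The calculation gives a barrier in electronic energy at B3LYP-D3/TZVP in the gas phase (above the reactant as the data set optimised it on its own) that comes to 68.5 kcal/mol. On the barrier height: the blind forecast of 55.0 kcal/mol for the barrier in electronic energy at B3LYP-D3/TZVP in the gas phase (above the reactant as the data set optimised it on its own) was 13.5 kcal/mol too low. How do the two sides compare? The calculation gives a reaction energy in electronic energy at B3LYP-D3/TZVP in the gas phase (between the molecules of the two sides, each as the data set optimised it on its own) that comes to -1.9 kcal/mol. For the way back it gives a reverse barrier in electronic energy at B3LYP-D3/TZVP in the gas phase (above the product as the data set optimised it on its own) that comes to 70.4 kcal/mol.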